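Let us begin with what we can read off the board: `COC[N:5]=[N+:6]=[N-:1].CC(C)[C:2](C)=[CH2:9]>>COC[N:5]1[N:6]=[N:1][C@@:2](C)(C(C)C)[CH2:9]1`. The azide `COC[N:5]=[N+:6]=[N-:1]` carries a methoxymethyl group on N5, and N1 is its free terminal nitrogen. The alkene `[CH2:9]=[C:2](C)C(C)C` has a bare methylene end, C9, and a C2 that bears a methyl group and an isopropyl group. Two bonds form: N5-C9 and N1-C2. Our second member keeps the same azide and takes the alkene `[CH2:9]=[C:2](C)OCC`, where an ethoxy group stands on C2 in place of the isopropyl group. The one change sits directly on C2, an atom that gains a bond, and in the ethoxy member an oxygen is bonded to C2 itself.

What can be said from the structures alone? The forecaster reasoned that the oxygen lone pairs would donate into the double bond and raise the alkene's highest occupied orbital. It reasoned that positive character developing at C2 should be stabilized by the adjacent oxygen, while the isopropyl group should offer only weak help. The forecaster thought that N1 bonding to the oxygen-bearing carbon would be the less favourable pairing for this alkene, and that this would partly offset the benefit. The forecaster concluded that the ethoxy member would have the lower barrier, with the margin trimmed by that mismatch.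

Unless something else is named, barriers are counted from the separated molecules and given in electronic energy, in the gas phase, at ωB97M-V/def2-TZVP//B3LYP-D3(BJ)/def2-SVP. The blind forecast that the ethoxy member would have the lower barrier does not hold: the barrier in electronic energy above the separated molecules at ωB97M-V/def2-TZVP//B3LYP-D3(BJ)/def2-SVP in the gas phase for the ethoxy member, 27.8 kcal/mol, is higher than that for the isopropyl member, 20.8 kcal/mol. As to the size of the gap, the blind forecast of 3.0 kcal/mol for the gap by which the ethoxy member would lie below the other, both barriers taken in electronic energy above the separated molecules at ωB97M-V/def2-TZVP//B3LYP-D3(BJ)/def2-SVP in the gas phase, came out 10.0 kcal/mol too large. Written on the board as one line, the barrier in electronic energy above the separated molecules at ωB97M-V/def2-TZVP//B3LYP-D3(BJ)/def2-SVP in the gas phase of the ethoxy member lies 7.0 kcal/mol above that of the isopropyl member. At the geometry's own level, the barrier in electronic energy above the separated molecules at B3LYP-D3(BJ)/def2-SVP in the gas phase for the ethoxy member, 19.5 kcal/mol, is higher than that for the isopropyl member, 14.1 kcal/mol.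

Where does each step end? Both products close a five-membered ring of N5, N6, N1, C2 and C9, drawn as `COCN1C[C@](C)(C(C)C)N=N1` and `CCO[C@]1(C)CN(COC)N=N1`. For these two products, the reaction energy in electronic energy between the separate, relaxed molecules of the two sides at ωB97M-V/def2-TZVP//B3LYP-D3(BJ)/def2-SVP in the gas phase for the ethoxy member, -30.2 kcal/mol, is higher than that for the isopropyl member, -33.9 kcal/mol.

Now we walk back to the transition states, where the reacting atoms form a ring of five atoms. The bond orders are of Wiberg's kind, in the IAO basis and the charges are IAO charges, at B3LYP-D3(BJ)/def2-SVP. In the calculation, the transition state is early in both members. The change stands on C2, and the bond we ask about is N1-C2, then N5-C9. The two members are about the same in the share of its change in bond order that N5-C9 has made, the share of its change in bond order that N1-C2 has made, the charge on N5 and the charge on N1, all at the transition state.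

What remains on the board are the two alkene carbons. On C2, the carbon carrying the varied group, the charge on C2 at the transition state of the ethoxy member, 0.21 e, is more positive than that at the transition state of the isopropyl member, 0.02 e. At the methylene end, the charge on C9 at the transition state of the isopropyl member, -0.25 e, is more positive than that at the transition state of the ethoxy member, -0.31 e.

And the charge on C9 at the transition state, does it go along with the barrier here?

In this pair the lower barrier in electronic energy above the separated molecules at ωB97M-V/def2-TZVP//B3LYP-D3(BJ)/def2-SVP in the gas phase goes with the less negative charge on C9 at the transition state.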